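In `FC(F)(F)[C:4]#[N+:5][O-:3].C1C[C:8](=[O:1])C1>>FC(F)(F)[C:4]1=[N:5][O:3][C:8]2(CCC2)[O:1]1`, the bonds to make are C4-O1 and O3-C8. Neither of the bonds already drawn is cut outright: C4-N5 goes from a triple to a double bond, and O1-C8 drops to a single bond.

As drawn, from left to right, this step is a 1,3-dipolar cycloaddition of a nitrile oxide to a carbonyl group.

Partner A is `[O-:3][N+:5]#[C:4]C(F)(F)F`, which bears O3, C4 and N5, and partner B is `[O:1]=[C:8]1CCC1`, which bears O1 and C8. The trifluoromethyl group sits on C4. O3 carries a formal negative charge and N5 a formal positive one. C8 is the carbonyl carbon of a four-membered ring, and in the product it is the spiro atom shared by that ring and the new five-membered ring.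

Does anything stand between the two partners and that new ring, some intermediate with one new bond in place? The path has a single stage.

What, then, does the saddle point look like? The reacting atoms there form a ring of five atoms, and the optimised structure has 1.89 Å for C4-O1 and 2.27 Å for O3-C8 at the transition state. For comparison, the ring of the product has a C4-O1 distance of 1.34 Å at the product end of the path and an O3-C8 distance of 1.44 Å.

How far has each new bond come in electronic terms? Bond orders are Wiberg bond orders in the IAO basis and charges are IAO charges, at B3LYP-D3(BJ)/def2-SVP. In the calculation, the bond order of O3-C8 at the transition state, 0.24, is smaller than that of C4-O1, 0.35. Measured against the product, C4-O1 has covered 33% of the way to its product bond order at the transition state, and O3-C8 has covered 25% of the way to its product bond order. The bonds already present in the partners stand at C4-N5 with a bond order of 2.09, O1-C8 with a bond order of 1.57 and O3-N5 with a bond order of 1.37.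

Where does this put the saddle point between reactant and product? The transition state is early.

Which way do electrons move between the partners? At this point, partner B has given up 0.04 e of charge at the transition state. The frontier orbitals point the same way: the gap from the HOMO of partner B to the LUMO of partner A at B3LYP-D3(BJ)/def2-SVP, 5.8 eV, is smaller than the gap from the HOMO of partner A to the LUMO of partner B at B3LYP-D3(BJ)/def2-SVP, 7.6 eV.

How high is the climb? The level is ωB97M-V/def2-TZVP//B3LYP-D3(BJ)/def2-SVP in the gas phase and the energies are given in electronic energy with zero-point energy, unless something else is named; a barrier is counted from the complex of the two partners. The calculation gives a barrier in electronic energy with zero-point energy above the complex of the two partners at ωB97M-V/def2-TZVP//B3LYP-D3(BJ)/def2-SVP in the gas phase that comes to 20.4 kcal/mol.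

What does it cost to bend each partner into shape, and what comes back from their contact? Split up at the lower level, the 26.4 kcal/mol of electronic energy to distort partner A, the 4.6 kcal/mol of electronic energy to distort partner B and the electronic interaction energy of -18.1 kcal/mol between them add up to the barrier of 12.9 kcal/mol in electronic energy above the separated molecules at B3LYP-D3(BJ)/def2-SVP in the gas phase.

Where does the step end? The new ring closes the path with a -32.9 kcal/mol reaction energy in electronic energy with zero-point energy between the minima at the two ends of the path at ωB97M-V/def2-TZVP//B3LYP-D3(BJ)/def2-SVP in the gas phase.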